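How high is the barrier of this step, and how far does that number depend on the way it is counted? In the first reactant, `Br[C:5]#[N+:8][O-:6]`, bromine sits on C5, C5 is triply bonded to N8, and N8 carries O6. In the second reactant, `C[C:7](C)=[CH:9]c1cccc(F)c1`, C7 bears two methyl groups, while C9 bears one hydrogen and a phenyl ring with fluorine in the meta position. The product, `C[C:7]1(C)[C:5](Br)=[N:8][O:6][C@H:9]1c1cccc(F)c1`, holds a five-membered ring of C7, C5, N8, O6 and C9. Two bonds form, C5-C7 and O6-C9, while C7-C9 drops to a single bond and C5-N8 drops to a double bond. The step drawn here, read from left to right, is a 1,3-dipolar cycloaddition of a nitrile oxide to an alkene.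

The forecaster reasoned that the bromine on C5 would make this reagent fairly reactive. It reasoned that the two methyl groups on C7 would press against that bromine as the new carbon-carbon bond shortens. The forecaster expected a trisubstituted alkene to add slower than a less substituted one. The barrier was therefore expected to lie above that of a simple nitrile oxide adding to styrene. For the energy of the whole step, the forecaster reasoned that turning two pi bonds into two sigma bonds should make it strongly downhill. It expected the lost conjugation of the alkene with the aryl ring to trim that release, and it expected the methyl groups beside the bromine-bearing carbon to trim it as well.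

Energies are given in electronic energy at ωB97M-V/def2-TZVP//B3LYP-D3(BJ)/def2-SVP in the gas phase and a barrier is counted from the separated molecules, unless something else is named. For this saddle point the calculation gives a barrier of 12.8 kcal/mol in electronic energy above the separated molecules at ωB97M-V/def2-TZVP//B3LYP-D3(BJ)/def2-SVP in the gas phase. The blind forecast of 16.0 kcal/mol for the barrier in electronic energy above the separated molecules at ωB97M-V/def2-TZVP//B3LYP-D3(BJ)/def2-SVP in the gas phase came out 3.2 kcal/mol too high.

The same structures can then be taken through other levels, and the barrier in electronic energy above the separated molecules in the gas phase, always with the saddle point and the minima on both sides as optimised at B3LYP-D3(BJ)/def2-SVP, comes to 6.8 kcal/mol at B3LYP-D3(BJ)/def2-SVP, 13.9 kcal/mol at B3LYP/6-31G(d), 9.0 kcal/mol at B3LYP-D3(BJ)/def2-TZVP, 11.9 kcal/mol at M06-2X/6-31G(d) and 12.8 kcal/mol at ωB97M-V/def2-TZVP. Set against the level of the geometries, going from B3LYP-D3(BJ)/def2-SVP to B3LYP-D3(BJ)/def2-TZVP//B3LYP-D3(BJ)/def2-SVP, in electronic energy in the gas phase, raises the barrier, counted from the separated molecules, by 2.2 kcal/mol. In the next comparison, going from B3LYP-D3(BJ)/def2-SVP to M06-2X/6-31G(d)//B3LYP-D3(BJ)/def2-SVP, in electronic energy in the gas phase, raises the barrier, counted from the separated molecules, by 5.1 kcal/mol. The last comparison is this one: going from B3LYP-D3(BJ)/def2-SVP to B3LYP/6-31G(d)//B3LYP-D3(BJ)/def2-SVP, in electronic energy in the gas phase, raises the barrier, counted from the separated molecules, by 7.1 kcal/mol.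

Four continuum media come at the end of the survey. In the first, at B3LYP-D3(BJ)/def2-SVP, in electronic energy, a conductor-like polarizable continuum model of acetonitrile in place of the gas phase raises the barrier, counted from the separated molecules, by 1.4 kcal/mol. In the second, at B3LYP-D3(BJ)/def2-SVP, in electronic energy, the SMD (solvation model based on density) continuum model of acetonitrile in place of the gas phase moves the barrier, counted from the separated molecules, by 0.9 kcal/mol: the two values count as about the same. In the third, at B3LYP-D3(BJ)/def2-SVP, in electronic energy, a conductor-like polarizable continuum model of toluene in place of the gas phase moves the barrier, counted from the separated molecules, by 0.8 kcal/mol: the two values count as about the same. In the fourth, at B3LYP-D3(BJ)/def2-SVP, in electronic energy, the SMD (solvation model based on density) continuum model of toluene in place of the gas phase raises the barrier, counted from the separated molecules, by 1.3 kcal/mol.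

The climb leads on to the ring. The path ends with a reaction energy of -52.7 kcal/mol in electronic energy between the minima at the two ends of the path at ωB97M-V/def2-TZVP//B3LYP-D3(BJ)/def2-SVP in the gas phase. The same path carries a reaction energy of -41.9 kcal/mol in electronic energy between the minima at the two ends of the path at B3LYP-D3(BJ)/def2-SVP in the gas phase. The step also comes with a reaction energy of -58.1 kcal/mol in electronic energy between the separate, relaxed molecules of the two sides at ωB97M-V/def2-TZVP//B3LYP-D3(BJ)/def2-SVP in the gas phase. The blind forecast of -44.0 kcal/mol for the reaction energy in electronic energy between the separate, relaxed molecules of the two sides at ωB97M-V/def2-TZVP//B3LYP-D3(BJ)/def2-SVP in the gas phase came out 14.1 kcal/mol too high.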